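Question: starting from the drawn reaction `[CH:2]#[N+:8][CH2-:3].C/[N:6]=[CH:4]/CC(F)(F)F>>C[N:6]1[CH2:3][N:8]=[CH:2][C@@H:4]1CC(F)(F)F`, which bonds change, where does the transition state lie, and how high is the barrier?

Answer: the bonds to be made are C2-C4 and C3-N6, and each of them joins an atom of one partner to an atom of the other. C4-N6 drops to a single bond, and C2-N8 drops to a double bond. One partner, `[CH:2]#[N+:8][CH2-:3]`, is a chain of three heavy atoms. C2, a carbon with one hydrogen, is triply bonded to N8, and N8 is singly bonded to C3, a methylene end. N8 bears the formal positive charge and C3 the formal negative charge. The other partner, `C/[N:6]=[CH:4]/CC(F)(F)F`, holds the double bond C4-N6. N6 carries a methyl group, and C4 carries one hydrogen and a methylene group that ends in the trifluoromethyl group. Two atoms of each partner take part: C2 and C3 of the chain, C4 and N6 of the other. The methyl group on N6 and the side chain on C4 stay in place in the drawing. C2 binds C4 and C3 binds N6, so a ring closes through N8. The product, `CN1CN=C[C@@H]1CC(F)(F)F`, is a ring of five atoms, drawn with no formal charges.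

The step drawn here, read from left to right, is a 1,3-dipolar cycloaddition of a nitrile ylide to an imine.

Following the path takes two conventions. Energies are given in electronic energy at B3LYP-D3(BJ)/def2-SVP in the gas phase, unless something else is named, and a barrier is counted from the complex of the two partners. The bond orders are of Wiberg's kind, in the IAO basis.

The distances to look at are those between C2 and C4 and between C3 and N6. 24% into the stretch of the path in which the bonds change, the electronic energy at B3LYP-D3(BJ)/def2-SVP in the gas phase stands at 8.7 kcal/mol above the complex of the two partners; C2-C4 is 2.50 Å long (bond order 0.15), C3-N6 is 2.50 Å long (0.12).

Where does the transition state lie? The transition state comes at 40% of the stretch of the path in which the bonds change.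

How high is the barrier? The calculation gives a barrier of 10.5 kcal/mol in electronic energy above the complex of the two partners at B3LYP-D3(BJ)/def2-SVP in the gas phase, and beside it stands a barrier of 11.5 kcal/mol in electronic energy above the complex of the two partners at ωB97M-V/def2-TZVP//B3LYP-D3(BJ)/def2-SVP in the gas phase.

How far have the two forming bonds changed at the transition state? The two forming bonds have made 27% of their change in bond order at the transition state, on average: by that measure (under 40% early, over 60% late) it is early; where it lies on the way, in per cent of the stretch, is another measure. The path has a single stage.

On the other side of the saddle point the same pairs of atoms are the ones to look at, C2 with C4 and C3 with N6. 74% into the stretch of the path in which the bonds change, the electronic energy at B3LYP-D3(BJ)/def2-SVP in the gas phase stands at 10.0 kcal/mol below the complex of the two partners; C2-C4 is 1.91 Å long (bond order 0.75), C3-N6 is 1.93 Å long (0.72).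

The point at 74% of that stretch is not the path's end: its energy stands 44.6 kcal/mol above the minimum at the product end of the path. The step comes with a reaction energy of -54.6 kcal/mol in electronic energy between the minima at the two ends of the path at B3LYP-D3(BJ)/def2-SVP in the gas phase.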